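The bonds to be made and the multiple bonds to be given up can be named by atom label from the reaction as drawn, `C[C:1]#[N+:4][CH2-:6].CCS[CH:8]=[CH2:7]>>CCS[C@@H:8]1[CH2:6][N:4]=[C:1](C)[CH2:7]1`.

The step drawn here, read from left to right, is a 1,3-dipolar cycloaddition of a nitrile ylide to an alkene.

Two bonds form, C1-C7 and C6-C8, and each joins one end of the ylide to one carbon of the alkene. C7-C8 drops to a single bond. Every atom of the two reactants is found again in the product, and nothing is split off.

The ylide, `[CH2-:6][N+:4]#[C:1]C`, has the reacting chain C1, N4, C6. C1 bears a methyl group and no hydrogen, and a triple bond joins it to N4 as drawn. N4 carries a formal positive charge. C6 is a methylene end with a formal negative charge, singly bonded to N4.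

The alkene, `[CH2:7]=[CH:8]SCC`, is ethyl vinyl sulfide. C8 bears one hydrogen and a sulfur atom, and that sulfur carries the ethyl group. C7 is a terminal methylene carbon with two hydrogens. The pairing as drawn places the methylene end C6 on the sulfur-bearing carbon C8, and the methyl-bearing carbon C1 on the terminal carbon C7.

The product, `CCS[C@@H:8]1[CH2:6][N:4]=[C:1](C)[CH2:7]1`, is neutral and holds a new five-membered ring of C1, N4, C6, C8 and C7. In it a double bond joins N4 to C1, which still bears the methyl group, and C8 is a stereocentre with its ethylthio group and one hydrogen.

Counted from the separated molecules: electronic energies, gas phase, geometries from B3LYP-D3(BJ)/def2-SVP throughout.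

Between M06-2X/def2-TZVP and ωB97M-V/def2-TZVP this step's barrier moves by -0.2 kcal/mol: from 4.8 kcal/mol to 4.6 kcal/mol.

Among the 102 steps of its class computed alike the median move is -0.2 kcal/mol; between -0.5 kcal/mol and +0.1 kcal/mol lie eight of ten: this step lies inside that span.

A small median move, -0.2 kcal/mol: on a next step of this class computed alike allow for 0.3 kcal/mol around the barrier at M06-2X/def2-TZVP with the median added: so near the sum came to the barrier at ωB97M-V/def2-TZVP in eight of ten or more of these steps.

For this step too the sum came within the allowance: 4.6 kcal/mol, 0.0 kcal/mol from its barrier at ωB97M-V/def2-TZVP.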